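Which bonds change, and between which atoms, when this nitrile oxide meets this ketone?

Take the reaction as drawn: `C[C:1]#[N+:7][O-:6].C[C:2](C(F)(F)F)=[O:5]>>C[C:1]1=[N:7][O:6][C@@:2](C)(C(F)(F)F)[O:5]1`.

As drawn, from left to right, this step is a 1,3-dipolar cycloaddition of a nitrile oxide to a carbonyl group.

Start with what sits at the reacting atoms. In the nitrile oxide, `C[C:1]#[N+:7][O-:6]`, a methyl group sits on C1, and C1 is joined by a triple bond to N7. N7 carries a formal positive charge and is bonded to O6, which carries a formal negative charge. The two formal charges cancel, and the molecule as a whole is neutral. Read along its length, it is a chain of three atoms with a carbon at one end and an oxygen at the other.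

The ketone, `C[C:2](=[O:5])C(F)(F)F`, has its carbonyl carbon at C2. That carbon bears a methyl group and a trifluoromethyl group, and it is joined by a double bond to O5. Neither C2 nor O5 carries a formal charge.

Now the bonds. Two bonds form, and each joins an end of the chain to an end of the carbonyl group. C1-O5 forms between the carbon end of the chain and the carbonyl oxygen. O6-C2 forms between the oxygen end of the chain and the carbonyl carbon. C1-N7 drops to a double bond, and O5-C2 drops to a single bond. N7-O6 is drawn as a single bond on both sides. At the saddle point, C1, N7, O6, C2 and O5 form a ring of five atoms.

The product holds a new five-membered ring and no formal charges. C1 now bears O5 beside its methyl group, and C2 now bears two oxygens, O5 and O6, beside its methyl and trifluoromethyl groups.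

Counted from the separated molecules; in this class two molecules meet at the saddle point; all at B3LYP-D3(BJ)/def2-SVP in the gas phase, the geometries and harmonic frequencies too.

Vibrations keep half a quantum each even at absolute zero: the zero-point energy; its change on the way to the saddle point goes into the barrier.

In electronic energy 5.3 kcal/mol, with zero-point energy 6.3 kcal/mol: this reaction's correction comes to +1.0 kcal/mol.

47 reactions counted for the class: a median correction of +1.0 kcal/mol, four in five between +0.7 kcal/mol and +1.7 kcal/mol.

A margin of 0.7 kcal/mol around the electronic barrier plus 1.0 kcal/mol took in at least four in five of these reactions: keep it for a further reaction.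

Here: 5.3 kcal/mol plus 1.0 kcal/mol makes 6.3 kcal/mol, against 6.3 kcal/mol computed: 0.0 kcal/mol apart, inside the margin.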